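Notes to self, starting with what sits on the reacting atoms as drawn: `C[N+:1](C)(C)[N-:7][C:4](=[O:8])[CH2:5]C1OCCO1>>C[N:1](C)C.C1COC([CH2:5][N:7]=[C:4]=[O:8])O1`. As drawn, from left to right, this step is a Curtius-type rearrangement of an N-acyl aminimide, the carbon group passing from the acyl carbon to nitrogen as the tertiary amine leaves. On the left, N1 carries three methyl groups and a formal positive charge, and its fourth bond goes to N7, which carries a formal negative charge. The other neighbour of N7 is the acyl carbon C4, and C4 holds O8 as its carbonyl oxygen. C4 is also bonded to the methylene carbon C5. C5 bears a five-membered ring of three carbons and two oxygens, attached through the ring carbon that sits between the two oxygens. On the right stand two neutral molecules. One is trimethylamine, with N1 bonded to its three methyl groups alone. The other is an isocyanate, with the ring-bearing methylene C5 on N7. Two bonds break, N7-N1 and C5-C4. One bond forms, C5-N7. C4-N7 rises to a double bond. In the product, C4 has two neighbours, N7 and O8, and no carbon bonded to it. N1 and N7 each end with no formal charge.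

Barriers are heights above the reactant at its lowest located minimum; every structure stays as optimised in the gas phase; a solvent model changes the energy alone; one level serves throughout, B3LYP-D3(BJ)/def2-SVP, and the energies are electronic. This step has a barrier of 41.6 kcal/mol in a conductor-like polarizable continuum model of acetonitrile and one of 41.1 kcal/mol in the SMD (solvation model based on density) continuum model of acetonitrile; the shift with the change of model is -0.5 kcal/mol. In the class as counted, 33 steps, the shifts centre on a median of -0.3 kcal/mol, with eight of ten inside -0.4 kcal/mol to -0.1 kcal/mol; this step, itself counted, lies below that span. When a further step of the class is taken up, to get the barrier in the SMD model of acetonitrile, take 0.3 kcal/mol off the one in the conductor-like model of acetonitrile, the margin being 0.2 kcal/mol, the farthest that the span runs from its median; that margin is on the change of model alone; more than half of the median shift is margin here (0.2 kcal/mol of 0.3 kcal/mol): the direction carries to a further step, the size much less so. Worked through for this step, 41.6 kcal/mol less 0.3 kcal/mol equals 41.3 kcal/mol; in the SMD model of acetonitrile the calculation finds 41.1 kcal/mol; the gap, 0.2 kcal/mol, lies inside the margin; with nothing taken off the gap would be 0.5 kcal/mol; the margin goes by the span's longer side, so a step past the end that lies nearer the median may still be inside it.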